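The forecaster in this case saw the structures, the changing bonds, the level, the medium and what was asked. It saw no number of the calculation: no energy, no distance, no bond order.

The step as drawn is `FC(F)(F)[C:3](=[NH:9])[O:6][CH2:7]/[CH:2]=[CH:8]/Br>>FC(F)(F)[C:3]([NH:9][C@H:8](Br)[CH:2]=[CH2:7])=[O:6]`. As drawn, from left to right, this step is a [3,3]-sigmatropic rearrangement of an allylic imidate to an amide (the Overman type).

Read from the left, C3 carries the trifluoromethyl group, O6 and, by a double bond, N9. O6 is joined to C7, a methylene end, C7 is joined to C2, and C2 is joined by a double bond to C8, which bears the bromine. In the product N9 is bonded to both C8 and C3, C3 carries a double bond to O6, and the carbon-carbon double bond stands between C2 and C7. The N9-C8 bond forms and the O6-C7 bond breaks. In the same step C3-O6 rises to a double bond and C7-C2 rises to a double bond, while N9-C3 drops to a single bond and C2-C8 drops to a single bond.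

From these structures the forecaster reasoned that the trifluoromethyl group on C3 would pull electron density away from the imidate. It expected a weaker nucleophile at N9 and an O6-C7 bond somewhat easier to stretch. The forecaster judged that the net effect of that group on the barrier should be small. The forecaster thought the bromine on C8 the more telling feature. It reasoned that the halogen would hold the electron density of C8 and hinder early formation of the new bond. The forecaster therefore expected N9-C8 to be the longer of the two changing bonds at the transition state. It expected O6-C7 to be well stretched, since the departing oxygen should gain from the amide character growing across C3 and N9. It pictured a transition state with a partly dissociative, ion-pair-like flavour. The forecaster assumed that the orders of the two bonds would balance, and it expected a transition state at the centre of the path. For the barrier the forecaster expected the height of an uncatalysed thermal shift.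

The calculation locates a saddle point with a single imaginary frequency of 433i cm-1. N9-C8 makes up 51% of the stretching of the two forming and breaking bonds in the imaginary mode, and O6-C7 makes up 49% of the stretching of the two forming and breaking bonds in the imaginary mode. At this saddle point the reacting atoms form a ring of six atoms, lying roughly as in the chair form of cyclohexane.

The bond that breaks comes next. It sets out from an O6-C7 distance of 1.44 Å at the reactant end of the path and reaches an O6-C7 distance of 2.02 Å at the transition state. The forecast of 2.05 Å for O6-C7 is 0.03 Å longer than the calculated value and counts as a hit.

The new bond has its end point in an N9-C8 distance of 1.43 Å at the product end of the path, and the saddle point has an N9-C8 distance of 2.19 Å at the transition state. The forecast of 2.25 Å for N9-C8 is 0.06 Å longer than the calculated value and counts as a hit.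

Charges are IAO charges and bond orders are Wiberg bond orders in the IAO basis, at B3LYP-D3(BJ)/def2-SVP. How far have the bonds come at the saddle point? The optimised structure has an N9-C8 bond order of 0.31 at the transition state and an O6-C7 bond order of 0.34. Around C3 stand a C3-O6 bond order of 1.41 and an N9-C3 bond order of 1.53. Around C2 stand a C7-C2 bond order of 1.45 and a C2-C8 bond order of 1.45. N9-C8 has made 30% of its change in bond order, and O6-C7 has made 62% of its change in bond order. On average the two forming and breaking bonds stand at 46% of their change in bond order, with a synchronicity of 0.65 at the transition state. The blind forecast that the transition state would be central holds: the transition state is central. The path has a single stage.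

For the energies, the setting, unless another is named: electronic energy, ωB97M-V/def2-TZVP//B3LYP-D3(BJ)/def2-SVP, the gas phase, with a barrier measured from the minimum at the reactant end of the path. Over the whole step the calculation gives a -14.7 kcal/mol reaction energy in electronic energy between the minima at the two ends of the path at ωB97M-V/def2-TZVP//B3LYP-D3(BJ)/def2-SVP in the gas phase.

Continuum models of the surroundings come in here. The barrier, counted from the reactant at its lowest located minimum, falls by 3.3 kcal/mol on the way from the gas phase into the SMD (solvation model based on density) continuum model of acetonitrile, at B3LYP-D3(BJ)/def2-SVP, in electronic energy. The barrier, counted from the reactant at its lowest located minimum, falls by 1.4 kcal/mol on the way from the gas phase into the SMD (solvation model based on density) continuum model of toluene, at B3LYP-D3(BJ)/def2-SVP, in electronic energy.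

Last comes the height of the barrier. One set of structures, the saddle point and the minima on both sides as optimised at B3LYP-D3(BJ)/def2-SVP, gives a barrier in electronic energy above the minimum at the reactant end of the path in the gas phase of 34.2 kcal/mol at B3LYP-D3(BJ)/def2-SVP, 33.2 kcal/mol at B3LYP-D3(BJ)/6-31G(d), 32.8 kcal/mol at B3LYP-D3(BJ)/def2-TZVP, 38.0 kcal/mol at PBE0-D3(BJ)/def2-SVP and 39.1 kcal/mol at ωB97M-V/def2-TZVP. The blind forecast of 27.5 kcal/mol for the barrier in electronic energy above the minimum at the reactant end of the path at ωB97M-V/def2-TZVP//B3LYP-D3(BJ)/def2-SVP in the gas phase lies 11.6 kcal/mol under the calculated value.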